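`C[N-:3][N+:8]#[C:2]C(F)(F)F.C[C:5]#[C:6]Br`

Start with the bonds, and keep your eye on the labels. Two new bonds are needed: C2-C5 forms, and N3-C6 forms. Nothing is marked as breaking. Who brings what? The first molecule, `C[N-:3][N+:8]#[C:2]C(F)(F)F`, carries the chain N3, N8, C2, with a methyl group on N3 and the trifluoromethyl group on C2. The second, `C[C:5]#[C:6]Br`, offers the triple bond between C5 and C6, with a methyl group on C5 and bromine on C6. Join the two ends of the chain to the two alkyne carbons and you have `C[n:3]1[n:8][c:2](C(F)(F)F)[c:5](C)[c:6]1Br`. At the saddle point the reacting atoms form a ring of five atoms: N3, N8, C2, C5 and C6.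

Now to the energies, and here you must be careful about what is being quoted. The saddle point and the minima on both sides of it were optimised at B3LYP-D3(BJ)/def2-SVP; every other level is a single point on those structures. One convention for you to note: what follows is electronic energy at B3LYP-D3(BJ)/def2-SVP in the gas phase wherever nothing else is named, with each barrier counted from the complex of the two partners.

What is open? How high is the barrier at the level of the geometries? By how much does the number differ when you go from that level to each of the others?

Take the shifts in turn, beginning with the levels that share the name of the geometry's own. For the first of them, set against B3LYP-D3(BJ)/def2-SVP, B3LYP/def2-SVP//B3LYP-D3(BJ)/def2-SVP raises the barrier, counted from the complex of the two partners, by 2.8 kcal/mol, both in electronic energy in the gas phase. For the next one, set against B3LYP-D3(BJ)/def2-SVP, B3LYP-D3(BJ)/def2-TZVP//B3LYP-D3(BJ)/def2-SVP raises the barrier, counted from the complex of the two partners, by 1.8 kcal/mol, both in electronic energy in the gas phase.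

Which levels remain? Three with other names. Here is the first of the three: set against B3LYP-D3(BJ)/def2-SVP, ωB97X-D/def2-SVP//B3LYP-D3(BJ)/def2-SVP raises the barrier, counted from the complex of the two partners, by 2.6 kcal/mol, both in electronic energy in the gas phase. With the second of them, set against B3LYP-D3(BJ)/def2-SVP, ωB97X-D/def2-TZVP//B3LYP-D3(BJ)/def2-SVP raises the barrier, counted from the complex of the two partners, by 4.5 kcal/mol, both in electronic energy in the gas phase. And for the third, set against B3LYP-D3(BJ)/def2-SVP, ωB97M-V/def2-TZVP//B3LYP-D3(BJ)/def2-SVP raises the barrier, counted from the complex of the two partners, by 2.9 kcal/mol, both in electronic energy in the gas phase.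

So what does the climb itself come to in each case? Written out for all six levels, the barrier in electronic energy above the complex of the two partners in the gas phase, always with the saddle point and the minima on both sides as optimised at B3LYP-D3(BJ)/def2-SVP, comes to 10.2 kcal/mol at B3LYP-D3(BJ)/def2-SVP, 13.0 kcal/mol at B3LYP/def2-SVP, 12.0 kcal/mol at B3LYP-D3(BJ)/def2-TZVP, 13.2 kcal/mol at ωB97M-V/def2-TZVP, 12.8 kcal/mol at ωB97X-D/def2-SVP and 14.8 kcal/mol at ωB97X-D/def2-TZVP.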